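The bonds at stake appear in the step `Cc1nnc([S@@+]([O-])C[C:2](c2ccc(Br)cc2)=[O:7])s1.[MnH:5]<-1<-2(<-[C-]#[O+])(<-[NH:4](CC[P:3]2(C)C)CC[P:6]1(C)C)<-[C-]#[O+]>>Cc1nnc([S@@+]([O-])C[C@H:2](c2ccc(Br)cc2)[O-:7])s1.[Mn+:5]<-1<-2(<-[C-]#[O+])(<-[C-]#[O+])<-[P:3](C)(CC[NH:4]1CC[P:6]2(C)C)C`. As drawn, C2-H5 forms while Mn5-H5 breaks. What happens here is the shift of a hydride from a pincer complex of manganese to a carbonyl group, as far as the ion pair. An arrow in the drawing is a bond whose two electrons come from the ligand. The source of both geometries and energies is OrbMol v2, which is a neural network potential. The ligands of Mn5 at the start include two carbon monoxide ligands and an amine pincer with two dimethylphosphino arms. The pincer holds the metal through P3, N4 and P6, with an ethylene link from N4 to each phosphorus, and the remaining sites carry H5 and the carbonyl ligands. The amine nitrogen N4 bears H4. On the organic partner, the carbonyl carbon C2 carries a bromophenyl ring and a methylene group, and that methylene leads to a sulfinyl group on a methylthiadiazole ring. The complex was treated as a singlet throughout. The earlier and later steps of the cycle were not computed. The two drawn molecules make up one complex at the start.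

The forecaster saw the structures, the type of step, the method and a remark on the start, but no number. The forecaster judged H5 strongly hydridic, the metal being rich in electrons under its phosphino arms and its amine. It reasoned that C2 was a good electrophile, as the neighbouring sulfinyl-bearing methylene and the bromoaryl ring withdraw electrons and help carry the charge building on O7. It expected H4 to form a hydrogen bond to O7 as that charge grew, in an outer-sphere approach where H5 moves to C2 while H4 stays on N4. It allowed that the sulfinyl oxygen might add a second contact or reach towards the metal. It judged the separation of charge in the gas phase costly, but reasoned that the attraction within a tight ion pair and the hydrogen bond would offset much of that cost. With an open site on the metal only partly satisfied, it expected a mildly uphill step. From that it inferred a somewhat late saddle point and, given the strong hydride, a moderate barrier.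

OrbMol v2 was fitted to ωB97M-V/def2-TZVPD, and a small network trained at that level on like steps corrected its electronic energies. Zero-point energy is not part of the electronic energies, and a hydrogen moves in this step. The zero is the starting form, in gas-phase electronic energy. The path passes through a saddle point 5.6 kcal/mol above the start. The barrier is counted from one conformer and arrangement of the partners, and a lower one is not ruled out. The second minimum sits 1.1 kcal/mol below the first, which leaves 6.7 kcal/mol for the reverse step.

No bond lengths are given for the start and the end, as too few were checked. At the saddle point C2-H5 is 1.67 Å, and at the transition state Mn5-H5 comes to 1.71 Å. At the transition state the angle Mn5-H5-C2 comes to 151°, and at the saddle point O7-C2 stands at 1.24 Å. O7···H4 reads 1.84 Å at the transition state, and at the saddle point N4-H4 is 1.03 Å. Within the pincer, Mn5-N4 is 2.14 Å at the saddle point, and at the saddle point Mn5-P3 comes to 2.26 Å. Mn5-P6 measures 2.26 Å at the transition state. The step ends with an alkoxide at O7 beside a manganese cation that keeps its pincer and both carbonyl ligands. At the end H4 is still on N4 and holds O7, and the two ions lie together as a pair. The drawing leaves it out, but at the end H5 is still held by Mn5 as well.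

The forecast can now be set against these results. On the energies, the guess for the barrier, 12.0 kcal/mol, came out 6.4 kcal/mol too high, and the guess for end minus start, 5.0 kcal/mol, turned out 6.1 kcal/mol too high. The forecast of 1.50 Å for C2-H5 in the transition state was 0.17 Å too short, and on Mn5-H5 in the transition state the forecaster said 1.80 Å, which is 0.09 Å too long.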